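Read from the structures as drawn, the case under discussion is `C[Si](C)(C)CC[CH2:3][c:6]1[n:4][o:2][c:7](=O)[o:1]1>>C[Si](C)(C)CC[CH2:3][N:4]=[C:6]=[O:1].O=[C:7]=[O:2]`.

The step drawn here, read from left to right, is a loss of carbon dioxide from a dioxazolone to an isocyanate (the Lossen type).

The reactant holds one five-membered ring, and going round it the atoms are C6, N4, O2, C7 and O1, with O1 bonded back to C6. Two ring atoms are carbon, two are oxygen and one is nitrogen. C7 stands between the two ring oxygens and carries a carbonyl oxygen outside the ring. C6 stands between N4 and O1 and carries the one substituent of the ring, a three-carbon chain joined through C3. C3 is a methylene carbon. The other end of the chain is bonded to a trimethylsilyl group, so three carbons separate the silicon from C6. N4 and O2 are directly bonded and carry no substituent.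

The reacting atoms are C3 and the five ring atoms. C3 and N4 share no bond in the reactant, and C3-N4 forms in this step. Three bonds break. C3-C6 breaks, and the chain loses its link to the ring carbon. N4-O2 breaks, and C7-O1 breaks, which opens the ring at two places. Two further bonds change their order: C6-O1 rises to a double bond, and O2-C7 rises to a double bond.

The chain now ends in N4, which bears C3 and is doubly bonded to C6, and C6 bears N4 and O1 as its two neighbours. C7 stands in a separate molecule, with O2 and its carbonyl oxygen as its two neighbours. The trimethylsilyl group and the two unlabelled methylene carbons keep every bond they had.

In this class one molecule passes through the saddle point; level, geometries and harmonic frequencies: B3LYP-D3(BJ)/def2-SVP; an ideal gas, 298.15 K, 1 atm; barriers count from the reactant at its lowest located minimum.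

The Gibbs free energy of activation is the electronic barrier plus the changes in zero-point energy and thermal enthalpy, plus the entropy term, which is minus the temperature times the change in entropy.

This reaction's barrier: 38.8 kcal/mol in electronic energy, 33.7 kcal/mol in free energy; the correction is -5.1 kcal/mol.

The entropy term alone comes to -2.5 kcal/mol: a single molecule keeps its translation and nearly all its rotation on the way to the saddle point.

Over 233 counted reactions of the class: a median of -4.2 kcal/mol, -4.8 kcal/mol to -3.7 kcal/mol for four in five; here it lies under that range.

Among these reactions a correction of -4.2 kcal/mol brought the electronic barrier to the one in free energy, within a margin of 0.6 kcal/mol, in at least four cases in five.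

38.8 kcal/mol less 4.2 kcal/mol leaves 34.6 kcal/mol; computed: 33.7 kcal/mol; the gap, 0.9 kcal/mol, lies outside the margin.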